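`C/[N+:1]([CH2-:9])=[CH:6]/C#N.C[CH:5]=[CH2:4]>>C[N:1]1[CH2:9][C@@H:5](C)[CH2:4][C@@H:6]1C#N`

`C/[N+:1]([CH2-:9])=[CH:6]/C#N.FC(F)(F)[CH:5]=[CH2:4]>>C[N:1]1[CH2:9][C@@H:5](C(F)(F)F)[CH2:4][C@@H:6]1C#N`

Taken from left to right as drawn, the one reaction is a 1,3-dipolar cycloaddition of an azomethine ylide to an alkene and so is the other.

The methyl member and the trifluoromethyl member have the same azomethine ylide on the left-hand side: N1 carries a methyl group and the positive formal charge, C9 is a methylene end with the negative formal charge, and C6 bears the cyano group and is double-bonded to N1. The partner on the left-hand side is an alkene in each member, with its double bond between C4 and C5: C4 is a terminal methylene, and C5 bears one hydrogen and the group that varies. On the right-hand side of each reaction stands a single molecule, a five-membered ring of N1, C9, C5, C4 and C6. In both members the new bonds are C6-C4 and C9-C5. The C4-C5 double bond drops to a single bond. The carbon-nitrogen double bond of the ylide is drawn single on the right-hand side, and both formal charges are gone. The one group that is changed is the substituent on C5: a methyl group in the methyl member, a trifluoromethyl group in the trifluoromethyl member. It sits directly on an atom whose bonds change, on each side: on the alkene carbon C5 on the left, and on the ring carbon C5, bonded to C9 and C4, on the right.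

Which member has the lower, that is the more negative, reaction energy is said only for differences above 1.0 kcal/mol; in the solvent model no structure is relaxed again: reactants and products stand as optimised in the gas phase; right-hand side less left-hand side, taken between the separate, relaxed molecules of the two sides: that is either member's reaction energy; the reaction energies compared are electronic ones, from the single level B3LYP-D3(BJ)/def2-SVP. Taken in the gas phase, the reaction energy is -56.6 kcal/mol in the methyl member's case and -61.4 kcal/mol in the trifluoromethyl member's; the trifluoromethyl member's reaction energy is the lower of the two, by 4.8 kcal/mol. For the reaction energy in a conductor-like polarizable continuum model of acetonitrile the calculation returns -51.9 kcal/mol for the methyl member and -56.5 kcal/mol for the trifluoromethyl member: a difference of 4.6 kcal/mol, and the trifluoromethyl member lies lower. The difference, the trifluoromethyl member's reaction energy less the methyl member's, is what a formal exchange would cost or give: the trifluoromethyl member's reaction forwards together with the methyl member's backwards. The methyl member's reaction energy shifts by +4.7 kcal/mol between the gas phase and the conductor-like model of acetonitrile; the trifluoromethyl member's shifts by +4.9 kcal/mol; the difference reads -4.8 kcal/mol in the gas phase and -4.6 kcal/mol in the conductor-like model of acetonitrile and so changes by 0.2 kcal/mol. From 354 reactions of this class 381 pairs were formed and counted: a reaction energy shifts by 4.3 kcal/mol in the median, a difference by 0.5 kcal/mol (sizes only); eight in ten differences change by 1.0 kcal/mol at most; 298 pairs can be ranked in the gas phase, and in the conductor-like model of acetonitrile the ranking is unchanged in 280, reversed in none and lost, as too close, in 18; this pair is part of that count. For a pair of the class that was not counted, no correction is applied: the difference in the gas phase is taken over in the conductor-like model of acetonitrile, and eight times out of ten that misses by 1.0 kcal/mol or less; the ranking is kept in 280 of 298 ranked pairs; the 0.5 kcal/mol of a difference compares with 4.3 kcal/mol for a reaction energy on its own: at least double; the 1.0 kcal/mol reflects how the differences scatter, not how accurate the continuum model is. Held against that rule, this pair's difference changes by 0.2 kcal/mol, within the rule's 1.0 kcal/mol; the ranking is the same both times: the trifluoromethyl member lies lower in the gas phase and in the conductor-like model of acetonitrile.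

How often such an estimate holds was counted on some computed cases of the class; for further cases it may hold less often.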